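The reactant side as drawn is a three-carbon chain: a methyl group, a central methine carbon that carries a nitrogen bearing two amino groups, and a terminal methylene carbon that carries a hydroxyl group. The whole change is `C[CH:1]([N:7](N)N)[CH2:9][OH:8]>>C[CH:1]([OH:8])[CH2:9][N:7](N)N`. The nitrogen and the hydroxyl oxygen exchange their carbons: C9-N7 forms, C1-O8 forms, C9-O8 breaks and C1-N7 breaks, and the reacting atoms form a ring of four atoms at the transition state.

The Wiberg bond orders (IAO basis, at B3LYP-D3(BJ)/def2-SVP) of the bonds that change, each at the reactant end of the path, at the transition state and at the product end: C9-N7 0.01, 0.56, 1.00; C1-O8 0.03, 0.25, 0.97; C9-O8 0.98, 0.29, 0.03; C1-N7 0.97, 0.52, 0.01.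

Both bonds of the hydroxyl oxygen stand among the four, the one to the methylene carbon and the one to the methine carbon; of the bonds that form or break, C9-O8, which breaks, has come furthest at the transition state, 73% of its change in bond order, and C1-O8, which forms, least, 23%.

Again reactant end, transition state, product end of the path: the labelled atoms' IAO charges, at B3LYP-D3(BJ)/def2-SVP, in e: C9 -0.03, -0.06, -0.15; O8 -0.54, -0.81, -0.54; C1 -0.01, 0.10, 0.12; N7 -0.09, -0.08, -0.08.

O8 is the oxygen of the hydroxyl group, bonded to the methylene carbon C9 on the reactant side and to the methine carbon C1 on the product side, and it keeps its hydrogen on both sides. In the calculation, O8 is more negative at the transition state than at either end of the path: by 0.27 e than at the reactant end, by 0.27 e than at the product end. C1 is the methine carbon, with the methyl group on one side and C9 on the other; it exchanges the nitrogen N7 for the oxygen. By the computed charges, on the way to the transition state C1 has become more positive by 0.11 e: the largest such shift among the labelled atoms. Taken together, the labelled atoms bear more charge, whatever its sign, at the transition state than at either end of the path.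

Reactant end of the path, transition state, product end: in that order, the sum of the Wiberg orders of the changing bonds that end at one atom: O8 (C1-O8 and C9-O8): 1.01, 0.54, 1.00, the transition state's the lowest of the three; C1 (C1-O8 and C1-N7): 1.00, 0.77, 0.98, the transition state's the lowest of the three. Lowest at the transition state, by 0.10 or more against both ends, in 95, neither lowest nor highest by that much in 5, highest in 0: that is how the sum of the orders of an atom's changing bonds stands in every 100 labelled atoms, in the steps computed for this set as this one was, that have two or more such bonds and are more negative at the transition state than at either end of the path; O8 is among the 95 with the lowest sum at the transition state.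

For this exchange of N7 and O8 between the neighbouring carbons C1 and C9, the calculation gives a barrier of 90.1 kcal/mol in electronic energy above the minimum at the reactant end of the path at ωB97M-V/def2-TZVP//B3LYP-D3(BJ)/def2-SVP in the gas phase.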